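The cyclohexanone ring with its methoxy and hydroxy groups, the phenyl group and the benzylic carbon that joins them all come through this step untouched. The other ligands on rhodium also stay in place on both sides. The step runs as follows: `[RhH:3]<-1(<-[C-]#[O+])(<-[CH2:4]=[CH:1]1[C@H](c1ccccc1)[C@H]1C[C@H](C[C@H](C1=O)OC)O)(<-[C-]#[O+])<-[P](C)(c1ccccc1)C>>[Rh:3](<-[C-]#[O+])(<-[P](c1ccccc1)(C)C)([C@@H:1]([CH3:4])[C@@H]([C@@H]1C(=O)[C@H](OC)C[C@H](O)C1)c1ccccc1)<-[C-]#[O+]`. What happens here is an insertion of an alkene into a rhodium-hydrogen bond that gives the branched alkyl. In the drawing C4-H3 forms while Rh3-H3 and Rh3-C4 break. In the starting complex Rh3 holds dimethylphenylphosphine and two carbon monoxide ligands. At the start, H3 and the alkene sit on the metal, the alkene held side-on through C1 and C4. At the end, C4 is the carbon of a methyl group, and C1 is a secondary carbon bonded to Rh3 and to the benzylic carbon. The ketone carbon of the ring sits beside the ring carbon bonded to the benzylic carbon, and the methoxy group sits on the ring carbon at its other side. A neural network potential named OrbMol v2 provided both energies and geometries. The alkene starts turned across the bond from Rh3 to H3 and must line up on the way.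

A blind forecast came first; it saw the drawing, the kind of step and a note on the starting form, and no number. The forecaster pictured a crowded metal hydride whose alkene had to give up part of the electron flow back from the metal before C4 could reach H3, and it charged that cost to the barrier. It then looked at C1, which would stay on the metal beside a very bulky benzylic neighbour, and judged that this hindrance lifted the saddle point above that of a simple terminal alkene, though the electron-poor carbonyl ligands kept the hydride migration easy. For the end it weighed the gained carbon-hydrogen bond against the lost hold of the alkene and the strain of a secondary alkyl beside the metal, and a weak contact seemed to win back only a little, which left the step slightly uphill. It placed the saddle point fairly early, with the hydrogen still bridging and the metal-hydrogen bond stretched only modestly while the new carbon-hydrogen bond stayed long.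

The calculation then took the same step. One arrangement of the ligands was computed. OrbMol v2 approximates ωB97M-V/def2-TZVPD, and a small network taught at this level on like steps corrected its electronic energies. Electronic energies contain no zero-point energy, while a hydrogen moves in this step. Gas-phase electronic energy is meant, measured from the starting form. The path crosses a 12.7 kcal/mol barrier. The path was traced from a single initial conformer. On the barrier the forecaster offered 14.0 kcal/mol, which is 1.3 kcal/mol too high. The end lies 8.1 kcal/mol below the start. For the end minus the start the guess came to 4.0 kcal/mol, 12.1 kcal/mol too high.

The geometry involves the metal, H3 and both alkene carbons at once. The bond that breaks at the metal comes first. At the start Rh3-H3 is 1.56 Å, at the saddle point 1.63 Å. For Rh3-H3 at the saddle the forecast came to 1.64 Å, 0.01 Å too long. The bond that forms on carbon follows. C4-H3 goes from 1.59 Å at the saddle to 1.09 Å at the end. The guess for C4-H3 in the transition structure, 1.70 Å, ended up 0.11 Å too long. The metal still holds both alkene carbons at the saddle point. Rh3-C4 is 2.26 Å at the transition state, and Rh3-C1 is 2.18 Å at the transition state. The alkene carbons come next. C1-C4 is 1.42 Å in the transition state, against 1.39 Å at the start and 1.54 Å at the end. Angles complete the picture. At the transition state the angle C1-Rh3-H3 comes to 78°, and the angle Rh3-H3-C4 measures 89° in the transition structure.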